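Student: How close can somebody come to this transition state who looks only at the drawn structures?

Let us begin with what the forecaster could see, and what stayed hidden. It had the two structures, `C[C:7](C)([O:2]O)[C:6](O)=[O:5]` and `C[C:7]1(C)[O:5][C:6]1(O)[O:2]O`, the list of bonds that change, and the method and medium of the calculation. It had no energy, no length and no bond order. From the drawings anyone can read the following. C7 carries two methyl groups, the hydroperoxy oxygen O2 and the carboxyl carbon C6. In the product O2 sits on C6, and the former carbonyl oxygen O5 bridges C6 and C7, so a ring of three atoms has closed. C6-O2 forms, C7-O5 forms, and C7-O2 breaks. The four reacting atoms make up a ring of four at the transition state.

Now the reasoning. The forecaster judged the product to be costly, since a carbonyl group would be given up and a small ring would be built around a carbon bearing three oxygens. It reasoned that the transition state should therefore look like the product. The forecaster thought the two methyl groups on C7 would help somewhat, since a tertiary carbon could carry partial positive character. It thought the hydroperoxy group could serve as a tolerable leaving group. To the forecaster O5 was a poor nucleophile, and the ring to be closed was thought to be tiny. The forecaster concluded that three bonds reorganising in one step with no stabilising partner should demand a high barrier. For the geometry it expected C7-O2 to be well stretched, and it expected C7-O5 to be fairly short already, with the small ring largely assembled.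

Then the calculation. The saddle point it locates has a single imaginary frequency of 255i cm-1 and shows lengths of 1.52 Å for C6-O2 and 2.26 Å for C7-O5 and 2.35 Å for C7-O2 at the transition state. For reference, the calculation puts C7-O2 at 1.42 Å at the reactant end of the path, and the finished ring bond has C7-O5 at 1.50 Å at the product end of the path. To ask how far each bond has come we need a convention: by bond order is meant the Wiberg bond order in the IAO basis, by charge the IAO charge, at B3LYP-D3(BJ)/def2-SVP. On that scale, C7-O2 stands at 86% of its change in bond order at the transition state, and C6-O2 stands at 75% of its change in bond order. For the ring-closing bond, C7-O5 stands at 25% of its change in bond order. The calculation also finds that along the path C7-O2 changes before C7-O5, and that along the path C7-O5 lags behind C6-O2. Overall, on average the three forming and breaking bonds stand at 62% of their change in bond order at the transition state. The carbonyl bond is touched as well: the calculation gives a C6-O5 bond order of 1.26. Charge collects on the bridging oxygen, where the calculation gives a charge of -0.45 e on O5 at the reactant end of the path and a charge of -0.61 e on O5 at the transition state.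

Only now do we need energies, and a word on how they are quoted: energies are given in electronic energy at ωB97M-V/def2-TZVP//B3LYP-D3(BJ)/def2-SVP in the gas phase, unless something else is named, and a barrier is counted from the minimum at the reactant end of the path. The calculation gives a barrier of 68.3 kcal/mol in electronic energy above the minimum at the reactant end of the path at ωB97M-V/def2-TZVP//B3LYP-D3(BJ)/def2-SVP in the gas phase. For the step as a whole it gives a reaction energy of 34.5 kcal/mol in electronic energy between the minima at the two ends of the path at ωB97M-V/def2-TZVP//B3LYP-D3(BJ)/def2-SVP in the gas phase.

With that we can go through the guesses one at a time. On the position of the saddle point, the blind forecast that the transition state would be late holds: the transition state is late. On the breaking bond, the blind forecast of 2.05 Å for C7-O2 at the transition state came out 0.30 Å too short. On the bond that closes the ring, the forecast of 1.85 Å for C7-O5 came out 0.41 Å too short. On the height of the climb, the blind forecast of 52.0 kcal/mol for the barrier in electronic energy above the minimum at the reactant end of the path at ωB97M-V/def2-TZVP//B3LYP-D3(BJ)/def2-SVP in the gas phase came out 16.3 kcal/mol too low.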